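How far along its path does the saddle point of this step lie, and where does that place the step among the others of its class?

At the reactant end of the path, before any bond has started to change, there are two separate molecules, and the reaction as drawn is `FC(F)(F)Oc1ccc([C:6]#[N+:3][S-:7])cc1.N#C[C:1]#[C:9]C#N>>N#C[c:1]1[c:6](-c2ccc(OC(F)(F)F)cc2)[n:3][s:7][c:9]1C#N`.

The step drawn here, read from left to right, is a 1,3-dipolar cycloaddition of a nitrile sulfide to an alkyne.

The nitrile sulfide is `FC(F)(F)Oc1ccc([C:6]#[N+:3][S-:7])cc1`. Its reacting chain has three atoms, C6, N3 and S7. C6 is joined to N3 by a triple bond, and N3 is joined to S7 by a single bond. N3 carries the formal positive charge and S7 the formal negative charge. C6 bears a benzene ring, and that ring carries a trifluoromethoxy group at the position para to C6. N3 and S7 bear no group at all.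

The alkyne is `N#C[C:1]#[C:9]C#N`. C1 and C9 are joined by a triple bond, and each of them carries one cyano group. The two alkyne carbons bear the same group, so as drawn they differ only by their labels.

Two bonds form between the partners. C6-C1 is a new bond that joins the carbon end of the nitrile sulfide to one alkyne carbon. S7-C9 is a new bond that joins the sulfur end to the other alkyne carbon. No bond breaks, and every atom of the two reactants is still present in the product. C6-N3 and C1-C9 both remain, each drawn as a triple bond on the left and as a bond of the new ring on the right.

The product is `N#C[c:1]1[c:6](-c2ccc(OC(F)(F)F)cc2)[n:3][s:7][c:9]1C#N`. It is drawn with a five-membered ring of three carbons, one nitrogen and one sulfur, and with no formal charges. Going round that ring, the atoms run C1, C6, N3, S7, C9 and back to C1. The substituents stay where they were: a cyano group on C1, a cyano group on C9, and the substituted benzene ring on C6.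

At the reacting atoms, then, C6-C1 has a group at each of its ends, the benzene ring on C6 and a cyano group on C1. S7-C9 has a group at one end only, the cyano group on C9, and S7 carries none.

A bond's progress is the share made of its change in Wiberg bond order from end to end of the path; the energies, electronic, in the gas phase, at B3LYP-D3(BJ)/def2-SVP, count from the complex of the two partners.

The barrier comes to 9.3 kcal/mol, the reaction energy to -69.2 kcal/mol.

The saddle point in numbers: C6-C1 2.43 Å (bond order 0.18) and S7-C9 2.49 Å (bond order 0.31).

20%: so far, on the mean, the two forming bonds have come at the saddle point; over 205 steps of the class, computed alike, the median is 18%, and the middle eight tenths run from 16% to 20%: this step lies at the upper edge of that span, within a point of its end.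

Halved at the median of their reaction energies, -75.4 kcal/mol, these steps show a median of 17% at the saddle points of the more downhill half and of 19% in the other half: in this class the bonds have come less far at the saddle points of the more downhill steps; this step is of the less downhill half.

Three classes, computed alike and ordered by their median reaction energies, each with that median and, behind it, the median of how far the bonds have come at its saddle points: this step's class, 205 steps: -75.4 kcal/mol, 18%; a transfer of two hydrogens from an amine borane to an imine, 36 steps: -19.1 kcal/mol, 38%; a loss of carbon dioxide from a 1,3,4-oxathiazol-2-one to a nitrile sulfide, 44 steps: +8.6 kcal/mol, 62%.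

Within 2 points of the median of this step's class: there lie eight of ten or more of its steps, and so much a next step of the class has to allow for; less far the more downhill that next step is. On the same geometries the more reliable ωB97M-V/def2-TZVP puts this step's reaction energy about 12 kcal/mol lower than B3LYP-D3(BJ)/def2-SVP does, which would make it about -81 kcal/mol. At ωB97M-V/def2-TZVP the median reaction energy for this step's class would be about -83 kcal/mol in place of -75.4 kcal/mol. At ωB97M-V/def2-TZVP the median reaction energy for the loss of carbon dioxide from a 1,3,4-oxathiazol-2-one to a nitrile sulfide would be about +18 kcal/mol in place of +8.6 kcal/mol.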